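`CC[S:4]([CH2:5][CH3:7])=[N:2]C(=O)c1c(F)c(F)c(F)c(F)c1F`

Sulfur S4 carries two ethyl groups and a double bond to nitrogen N2, and N2 in turn carries a carbonyl carbon, whose other partner is a benzene ring with five fluorine atoms. The reaction as drawn is `CC[S:4]([CH2:5][CH3:7])=[N:2]C(=O)c1c(F)c(F)c(F)c(F)c1F>>[CH2:7]=[CH2:5].CC[S:4][NH:2]C(=O)c1c(F)c(F)c(F)c(F)c1F`. As drawn, from left to right, this step is a syn elimination of a sulfilimine over five centres, the nitrogen taking the beta hydrogen, giving an alkene and a sulfenamide.

Of the two ethyl groups on S4, one bears the labels: its methylene carbon C5 is bonded to S4, and its methyl carbon C7 holds H7 among its three hydrogens. N2 has no hydrogen in the reactant; its neighbours there are S4 and the carbonyl carbon. The product side consists of two separate molecules. One is ethene, `[CH2:7]=[CH2:5]`, made up of C7 and C5 with two hydrogens on each. The other is the sulfenamide `CC[S:4][NH:2]C(=O)c1c(F)c(F)c(F)c(F)c1F`, in which S4 holds one ethyl group and a single bond to N2, while N2 holds S4, the former H7 and the carbonyl carbon. One bond is new on the product side: H7-N2. Two bonds are gone: H7-C7 and C5-S4. C7-C5, single in the reactant, rises to a double bond. The sulfur-nitrogen link, drawn double on the left, is drawn single on the right.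

All energies are electronic energies in the gas phase; one set of geometries, optimised at B3LYP-D3(BJ)/def2-SVP, serves both levels; by reaction energy is meant the difference between the separate, relaxed molecules of the two sides. This step's reaction energy is -4.2 kcal/mol at B3LYP/def2-SVP and -0.3 kcal/mol at B3LYP-D3(BJ)/def2-SVP; the shift is +3.9 kcal/mol. Within the class, over 95 counted steps, the shift has its median at +6.2 kcal/mol; +5.5 kcal/mol to +9.0 kcal/mol holds eight of ten; this step is among those counted and lies under that span. On a further step of the class, the estimate of the reaction energy at B3LYP-D3(BJ)/def2-SVP is the value at B3LYP/def2-SVP plus 6.2 kcal/mol, with a margin of 2.8 kcal/mol, as far as that span reaches from the median; that margin is on the change of level alone. This step by the rule: -4.2 kcal/mol plus 6.2 kcal/mol comes to 2.0 kcal/mol; the value computed at B3LYP-D3(BJ)/def2-SVP is -0.3 kcal/mol; the two values lie 2.3 kcal/mol apart, inside the margin; if the 6.2 kcal/mol is left out, the gap comes to 3.9 kcal/mol; a step beyond the span's end nearer the median can still lie inside the margin, which is the span's longer side. This step's reaction energy is better taken from ωB97M-V/def2-TZVP, which on the same geometries gives +4.7 kcal/mol. In electronic energy the step is therefore uphill, not downhill.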